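Study notes, for later.

`C/[N:8]=[N+:9](\C)[N-:5]c1c(F)c(F)c(F)c(F)c1F.Cl[C:1]#[CH:3]>>C[N:8]1[N:9](C)[N:5](c2c(F)c(F)c(F)c(F)c2F)[CH:3]=[C:1]1Cl`

`C/[N:8]=[N+:9](\C)[N-:5]c1ccccc1.Cl[C:1]#[CH:3]>>C[N:8]1[N:9](C)[N:5](c2ccccc2)[CH:3]=[C:1]1Cl`

One class holds both reactions shown: taken from left to right as drawn, either one is a 1,3-dipolar cycloaddition of an azimine to an alkyne.

Same in the pentafluorophenyl member (top line) and the phenyl member (bottom line): the left-hand side holds the alkyne, with chlorine on C1 and hydrogen on C3, and the azimine, a chain of three nitrogens running N8, N9, N5. N8 carries a methyl group and is drawn double-bonded to N9. N9 carries a methyl group too, plus a formal positive charge, and N5 has the formal negative charge. The right-hand side of each member is one molecule: a five-membered ring running N8, N9, N5, C3, C1, with no formal charges.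

Two bonds form: N8-C1 and N5-C3. N8-N9 drops to a single bond, and C1-C3 drops to a double bond. None of the left-hand bonds is gone outright.

The one group that changes is the ring on N5: pentafluorophenyl in one member, phenyl in the other. It sits on N5 on both sides, directly on an atom whose bonds change: on the left N5 is the end of the nitrogen chain, and on the right it is a ring atom bonded to C3. From the new N8-C1 bond the group stands further off, with N9 between N5 and N8. The five fluorines sit on the ring carbons that are not bonded to N5, and the phenyl member has hydrogens in those places.

A difference of 1.0 kcal/mol or less is too close to call; above that, the lower reaction energy is the more negative or less positive one; right-hand side less left-hand side, taken between the separate, relaxed molecules of the two sides: that is either member's reaction energy; the four reaction energies are electronic energies, computed for the gas phase; structures are not part of the comparison: reactants and products are those optimised at B3LYP-D3(BJ)/def2-SVP for both levels.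

The pentafluorophenyl member has a reaction energy of -55.0 kcal/mol at M06-2X/def2-TZVP, the phenyl member one of -59.5 kcal/mol, so that the phenyl member lies 4.5 kcal/mol lower.

Taken at ωB97M-V/def2-TZVP, the reaction energy is -58.2 kcal/mol in the pentafluorophenyl member's case and -63.2 kcal/mol in the phenyl member's; the difference comes to 5.0 kcal/mol, and the lower value belongs to the phenyl member.

Subtracting the pentafluorophenyl member's reaction energy from the phenyl member's gives the energy of a formal exchange: the phenyl member's reaction forwards, the pentafluorophenyl member's backwards.

Between M06-2X/def2-TZVP and ωB97M-V/def2-TZVP the shifts in reaction energy are -3.2 kcal/mol for the pentafluorophenyl member, -3.7 kcal/mol for the phenyl member: the difference goes from -4.5 kcal/mol to -5.0 kcal/mol, a change of 0.5 kcal/mol.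

For 570 pairs from 377 reactions of the class, by size, reaction energies shift by 2.8 kcal/mol in the median and differences change by 0.3 kcal/mol; eight in ten differences change by no more than 0.7 kcal/mol; of 473 pairs with a lower member at M06-2X/def2-TZVP, that member is still the lower at ωB97M-V/def2-TZVP in 444, the other one in none, and the call is too close in 29; this pair was itself counted.

For one more pair from the class, the difference at M06-2X/def2-TZVP serves as the estimate at ωB97M-V/def2-TZVP, to within 0.7 kcal/mol eight times out of ten; the ranking is kept in 444 of 473 ranked pairs; for a single reaction energy the median shift is 2.8 kcal/mol, two times the difference's 0.3 kcal/mol or more; the counts compare one setting with the other and give no verdict on either level.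

Held against that rule, this pair's difference changes by 0.5 kcal/mol, within the rule's 0.7 kcal/mol; at M06-2X/def2-TZVP as at ωB97M-V/def2-TZVP, the lower reaction energy belongs to the phenyl member.

How often such an estimate holds was counted on some computed cases of the class; for further cases it may hold less often.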